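The bonds to be made and broken stand in `C[Se@:4](=[O:9])[C:6](C)(C)[CH2:2]c1cccnc1>>C[Se:4][OH:9].C[C:6](C)=[CH:2]c1cccnc1`. H2-O9 forms. H2-C2 breaks, and C6-Se4 breaks. The step drawn here, read from left to right, is a selenoxide syn elimination. The reactant, `C[Se@:4](=[O:9])[C:6](C)(C)[CH2:2]c1cccnc1`, is a single molecule. Its selenium, Se4, is a stereocentre as drawn and carries a methyl group, a doubly bonded oxygen, O9, and C6. C6 bears two methyl groups and is joined to C2. C2 is a methylene carbon: it holds H2, a second hydrogen and a pyridine ring, with one ring carbon between the point of attachment and the ring nitrogen. The product side has two molecules. H2 passes from C2 to O9, and Se4 leaves C6. One product, `C[Se:4][OH:9]`, is a selenenic acid: Se4 now carries the methyl group and O9, the selenium-oxygen link is drawn single, and O9 carries the former H2. The other, `C[C:6](C)=[CH:2]c1cccnc1`, is an alkene. C2-C6 rises to a double bond. In that alkene C6 holds two methyl groups, and C2 holds one hydrogen and the pyridine ring. A reaction energy is the difference between the separate, relaxed molecules of the two sides; electronic energies in the gas phase are used throughout; both levels are run on one set of geometries, from B3LYP-D3(BJ)/def2-SVP. From B3LYP/def2-SVP to B3LYP-D3(BJ)/def2-SVP this step's reaction energy goes from -9.4 kcal/mol to 1.8 kcal/mol: the reaction energy shifts by +11.2 kcal/mol; the two levels give the reaction energy opposite signs. In this class, with 99 steps counted, the shift has its median at +8.2 kcal/mol; +6.4 kcal/mol to +11.7 kcal/mol holds eight of ten; this step, one of those counted, lies inside that span. Given a further step of the class, the reaction energy at B3LYP-D3(BJ)/def2-SVP is estimated as the one at B3LYP/def2-SVP plus 8.2 kcal/mol, give or take 3.5 kcal/mol (how far that span reaches from its median); it is the shift's spread that the margin measures: how near either level comes to the true value is another matter. On this step: -9.4 kcal/mol plus 8.2 kcal/mol gives -1.2 kcal/mol; the calculation at B3LYP-D3(BJ)/def2-SVP has 1.8 kcal/mol; the difference, 3.0 kcal/mol, is inside the margin.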